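`CS[C:2]([O:1][CH2:7][C:4](c1ccccn1)=[CH2:3])=[S:6]`

S6-C3 has to be made and O1-C7 has to be broken: you read that off `CS[C:2]([O:1][CH2:7][C:4](c1ccccn1)=[CH2:3])=[S:6]>>CS[C:2](=[O:1])[S:6][CH2:3][C:4](c1ccccn1)=[CH2:7]`. As drawn, from left to right, this step is a concerted [3,3] rearrangement of an O-allylic thiono compound to the S-allylic thiolo compound. What do you have on the left? C2 is a thiocarbonyl carbon: it carries S6 by a double bond, O1 by a single bond, and a methylthio group. From O1 a methylene carbon, C7, leads on to C4. And what sits on C4? A pyridine ring, joined through the ring carbon next to the ring nitrogen, and a double bond to the terminal methylene carbon C3. Where does S6 have to reach? Count along the chain from O1: C7, then C4, then C3, so the new bond lands at the other end of the three-carbon unit. What is new on the right? S6-C2 drops to a single bond and C2-O1 rises to a double bond, which makes C2 a carbonyl carbon. C4-C3 drops to a single bond and C7-C4 rises to a double bond. C3 is now a methylene carbon joined to S6 and C4, and C7 is the terminal methylene carbon. Counted from the reactant at its lowest located minimum: electronic energies, gas phase, geometries from B3LYP-D3(BJ)/def2-SVP throughout. This step's barrier is 25.4 kcal/mol at B3LYP/def2-SVP and 22.0 kcal/mol at B3LYP-D3(BJ)/def2-SVP: it moves by -3.4 kcal/mol. Eight of ten of the 201 steps of its class computed alike show a move between -3.5 kcal/mol and -1.0 kcal/mol, with a median of -2.2 kcal/mol: this step lies inside that span. Take the barrier at B3LYP/def2-SVP of a next step computed alike and add the median of its class; the barrier at B3LYP-D3(BJ)/def2-SVP should lie within 1.3 kcal/mol of that: eight of ten or more of the counted steps lay inside. For this step the sum of 25.4 kcal/mol and the median is 23.2 kcal/mol; the barrier at B3LYP-D3(BJ)/def2-SVP is 22.0 kcal/mol, 1.2 kcal/mol away, within the allowance; without the median the distance is 3.4 kcal/mol. The 201 steps counted include this step.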